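At the reactant end of the path, before any bond has started to change, there is one molecule: a cyclic ketone with a carbon-carbon double bond in its ring. The reaction as drawn is `C[C:1]1=[C:5](c2cccc([N+](=O)[O-])c2)[CH2:4][C:9](=[O:6])[CH2:7]1>>C[C:1]([C:5](c1cccc([N+](=O)[O-])c1)=[CH2:4])=[CH2:7].[C-:9]#[O+:6]`.

The step drawn here, read from left to right, is a cheletropic loss of carbon monoxide from a cyclic ketone to a diene.

What makes up the starting ring? Five atoms form it, in the order C1, C5, C4, C9, C7 and back to C1. C9 is the carbonyl carbon, and it holds O6 through a double bond. C4 and C7 are methylene carbons, one on each side of C9. C1 and C5 are joined by the double bond of the ring.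

What do the reacting atoms bear? C1 carries a methyl group. C5 carries a phenyl ring, which has a nitro group at a meta position to the point of attachment. The nitro group therefore stands on none of the reacting atoms. C4 and C7 each carry two hydrogens and no other group. C4 is the neighbour of the aryl-bearing C5, and C7 is the neighbour of the methyl-bearing C1. Beyond its two ring neighbours, C9 is bonded to O6 alone.

Which bonds are lost? Two bonds break, C4-C9 and C7-C9, the two ring bonds at the carbonyl carbon. No new bond joins two atoms that were apart. C9 departs with O6 as a separate molecule, `[C-:9]#[O+:6]`, and the carbon-oxygen double bond C9-O6 becomes the triple bond of that molecule.

What becomes of the remaining four ring carbons? They stay in one chain, C4, C5, C1, C7. C4-C5 rises to a double bond, and C1-C7 rises to a double bond. C5-C1 drops to a single bond. The product of this reorganisation is the diene `[CH2:7]=[C:1](C)[C:5](=[CH2:4])c1cccc([N+](=O)[O-])c1`, an open chain in which C4 and C7 are methylene ends. C5 and C1 are its two inner carbons, and they keep the aryl group and the methyl group. The aryl ring is the one ring left in this product.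

A bond's progress is the share made of its change in Wiberg bond order from end to end of the path; the energies, electronic, in the gas phase, at B3LYP-D3(BJ)/def2-SVP, count from the minimum at the reactant end of the path.

The step has a barrier of 56.0 kcal/mol and a reaction energy of +30.6 kcal/mol.

At the saddle point C4-C9 measures 2.08 Å (bond order 0.43) and C7-C9 measures 2.16 Å (bond order 0.38).

There the two breaking bonds have come 58% of their way on the mean; in its class, 333 steps computed alike, the median is 58% and eight of ten lie between 56% and 60%: this step lies inside that span.

These steps split at their median reaction energy, +28.4 kcal/mol: the less uphill half has its saddle points at a median of 57%, the other half at 58%: within a point of each other: in this class the two halves do not part; this step is of the more uphill half.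

Its class beside two others computed alike, in the order of their median reaction energies; each gives that median and the median of how far the bonds have come at the saddle points: a 1,3-dipolar cycloaddition of a nitrile imine to an alkene, 273 steps: -56.0 kcal/mol, 23%; a 1,3-dipolar cycloaddition of a nitrone to an alkene, 415 steps: -20.9 kcal/mol, 39%; this step's class, 333 steps: +28.4 kcal/mol, 58%.

Within 2 points of the median of this step's class: there lie eight of ten or more of its steps, and so much a next step of the class has to allow for. With the geometries unchanged, a better level, ωB97M-V/def2-TZVP, gives this step a reaction energy of +25.4 kcal/mol. At ωB97M-V/def2-TZVP the median reaction energy for this step's class would be about +24 kcal/mol in place of +28.4 kcal/mol.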